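On the left of `[N-:4]=[N+:7]=[O:3].O=C1C=CC(=O)N1C[CH:9]=[CH2:2]>>O=C1C=CC(=O)N1C[C@H:9]1[O:3][N:7]=[N:4][CH2:2]1`, a methylene group links C9 to the ring nitrogen of a maleimide, and C2 is the alkene's methylene end, with two hydrogens and no other substituent. The step drawn here, read from left to right, is a 1,3-dipolar cycloaddition of nitrous oxide to an alkene. The alkene partner, `[CH2:2]=[CH:9]CN1C(=O)C=CC1=O`, is a maleimide carrying an allyl group on nitrogen: its five-membered imide ring holds two carbonyl groups, one on either side of the nitrogen, and a carbon-carbon double bond of its own, and the double bond that reacts is the allyl one, C9-C2. The other partner, `[N-:4]=[N+:7]=[O:3]`, is a chain of three atoms, N4, N7 and O3, drawn with a negative formal charge on N4 and a positive one on N7. The product, `O=C1C=CC(=O)N1C[C@@H:9]1[CH2:2][N:4]=[N:7][O:3]1`, is a five-membered ring of C9, O3, N7, N4 and C2, with the maleimide attached through the methylene group at C9. New on the product side are O3-C9 and N4-C2: two bonds form, and none breaks. C9-C2 drops to a single bond, and O3-N7 drops to a single bond. The product is drawn with no formal charges. C9 now bears four different groups, O3, C2, a hydrogen and the methylene group, and the product is drawn as a single stereoisomer. Reaction energies are differences between the separate, relaxed molecules of the two sides; both levels are run on one set of geometries, from B3LYP-D3(BJ)/def2-SVP; all energies are electronic energies in the gas phase. From B3LYP/def2-SVP to B3LYP-D3(BJ)/def2-SVP this step's reaction energy goes from -5.6 kcal/mol to -10.5 kcal/mol; the shift is -4.9 kcal/mol. For this class (152 counted steps), the shift has its median at -5.1 kcal/mol; -6.3 kcal/mol to -3.9 kcal/mol holds eight of ten; this step is among those counted and lies inside that span. For a further step in this class, the reaction energy at B3LYP-D3(BJ)/def2-SVP is estimated as the one at B3LYP/def2-SVP less 5.1 kcal/mol, with a margin of 1.2 kcal/mol (how far that span reaches from its median); such a margin covers the move from one level to the other and says nothing of the error left at the second. Applied to this step, the rule turns -5.6 kcal/mol into -10.7 kcal/mol (less 5.1 kcal/mol); the value computed at B3LYP-D3(BJ)/def2-SVP is -10.5 kcal/mol; the difference, 0.2 kcal/mol, is inside the margin.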